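`C/[N:5]=[N+:4](\C)[N-:8]C(=O)C(F)(F)F.Cl[C:6]#[CH:7]>>C[N:5]1[N:4](C)[N:8](C(=O)C(F)(F)F)[C:6](Cl)=[CH:7]1`

`C/[N:5]=[N+:4](\C)[N-:8]c1ccc(F)cc1.Cl[C:6]#[CH:7]>>C[N:5]1[N:4](C)[N:8](c2ccc(F)cc2)[C:6](Cl)=[CH:7]1`

One class holds both reactions shown: taken from left to right as drawn, either one is a 1,3-dipolar cycloaddition of an azimine to an alkyne.

Both the trifluoroacetyl member and the 4-fluorophenyl member share one alkyne and one three-nitrogen chain. The alkyne carries chlorine on C6 and hydrogen on C7. The chain runs N5, N4, N8, with a methyl group on N5 and another on N4; N5-N4 is drawn as a double bond, N4 bears a formal positive charge and N8 a formal negative charge. On the left-hand side of the trifluoroacetyl member stand this alkyne and the azimine with a trifluoroacetyl group on N8; on the left-hand side of the 4-fluorophenyl member stand the alkyne and the azimine with a 4-fluorophenyl group on N8. Each right-hand side is one molecule, a five-membered ring of N5, N4, N8, C6 and C7 with no formal charges. In both members, N5-C7 and N8-C6 are new bonds. No pair of bonded atoms is parted, but N5-N4, double on the left-hand side, is single on the right-hand side, and C7-C6, triple on the left-hand side, is double on the right-hand side. The one group that is changed sits directly on N8, an atom whose bonds change: on the left-hand side at the negatively charged end of the chain, on the right-hand side on the ring atom bonded to N4 and C6. The trifluoroacetyl group is joined to N8 through its carbonyl carbon; the 4-fluorophenyl group is joined through a ring carbon, with its fluorine at the opposite ring position.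

What is compared throughout is the electronic reaction energy in the gas phase; the structures of reactants and products were optimised once, at B3LYP-D3(BJ)/def2-SVP, and both levels use them; which member has the lower, that is the more negative, reaction energy is said only for differences above 1.0 kcal/mol; right-hand side less left-hand side, taken between the separate, relaxed molecules of the two sides: that is either member's reaction energy.

The trifluoroacetyl member has a reaction energy of -57.7 kcal/mol at B3LYP/def2-SVP, the 4-fluorophenyl member one of -50.3 kcal/mol; the two differ by 7.4 kcal/mol, with the trifluoroacetyl member the lower.

The reaction energies at B3LYP-D3(BJ)/def2-SVP are -65.7 kcal/mol (the trifluoroacetyl member) and -58.8 kcal/mol (the 4-fluorophenyl member): a difference of 6.9 kcal/mol, and the trifluoroacetyl member lies lower.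

On paper, the 4-fluorophenyl member's reaction forwards and the trifluoroacetyl member's backwards add up to an exchange, whose energy is the 4-fluorophenyl member's reaction energy less the trifluoroacetyl member's.

From B3LYP/def2-SVP to B3LYP-D3(BJ)/def2-SVP, -8.0 kcal/mol is the shift of the trifluoroacetyl member's reaction energy and -8.5 kcal/mol that of the 4-fluorophenyl member's; with its sign, the difference is +7.4 kcal/mol before and +6.9 kcal/mol after the change, 0.5 kcal/mol apart.

Within the class (570 counted pairs from 377 reactions), signs aside, the median is 8.0 kcal/mol for a reaction energy's shift and 0.4 kcal/mol for a difference's change, and 0.9 kcal/mol bounds the change in eight pairs out of ten; ranking is possible at B3LYP/def2-SVP for 460 pairs: at B3LYP-D3(BJ)/def2-SVP the ranking comes out the same in 424, opposite in none, too close to call in 36; this pair is part of that count.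

For a pair of the class that was not counted, estimate the difference at B3LYP-D3(BJ)/def2-SVP by the one at B3LYP/def2-SVP; eight times out of ten the two lie within 0.9 kcal/mol; in 424 of the 460 ranked pairs the lower member stays the same; for a single reaction energy the median shift is 8.0 kcal/mol, two times the difference's 0.4 kcal/mol or more; what is measured is the change of level, not the error of either level.

This pair: a change of 0.5 kcal/mol in the difference, within the 0.9 kcal/mol that covers eight pairs in ten; at B3LYP/def2-SVP as at B3LYP-D3(BJ)/def2-SVP, the lower reaction energy belongs to the trifluoroacetyl member.

How often such an estimate holds was counted on some computed cases of the class; for further cases it may hold less often.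

With the geometries unchanged, a better level, ωB97M-V/def2-TZVP, gives reaction energies of -63.2 kcal/mol for the trifluoroacetyl member and -60.8 kcal/mol for the 4-fluorophenyl member.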